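On seeing the two structures, the forecaster thought of a swap of roles within one skeleton. The reactant is `[H]/[N:1]=[CH:4]/C(=C)[CH:8](C)[NH2:7]` and the product is `[H]/[N:7]=[C:8](\C)C(=C)[CH2:4][NH2:1]`. As drawn, N1 is doubly bonded to C4 in the reactant, while C8 carries a methyl group, H8 and the amino nitrogen N7. In the product C8 is doubly bonded to N7, and C4 carries the former H8 and the amino nitrogen N1. Two hydrogens have to change places. H7 leaves N7 and goes to N1; H8 leaves C8 and goes to C4.

The forecaster judged the passage of H7 between the nitrogens to be geometrically comfortable. It reasoned that the passage of H8 would be the costly part, since that hydrogen has to cross from carbon to carbon over one intervening carbon. The forecaster pictured a very acute angle at the moving hydrogen there, and it expected poor overlap. The forecaster argued that the methyl group and the methylene group would give little help. It thought that the two ends of the molecule are almost alike, so that no polar push would ease the transfer. A very high barrier was therefore expected. The forecaster reasoned that the step should be close to thermoneutral, since only the place of the methyl group differs between the two sides. The saddle point should then lie about midway, in the forecaster's view. H8 was expected to be shared about equally between C4 and C8, with both distances stretched beyond a normal carbon-hydrogen bond.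

Now to what the computed path has for these questions, starting with the geometry. In the calculation the reacting atoms form a ring of six atoms at the saddle point. The bond that H8 makes comes out as a C4-H8 distance of 1.48 Å at the transition state, on its way to a C4-H8 distance of 1.11 Å at the product end of the path. On that length, the blind forecast of 1.42 Å for C4-H8 at the transition state came out 0.06 Å too short, which counts as a hit. The bond that H8 gives up starts from a C8-H8 distance of 1.11 Å at the reactant end of the path, and the optimised saddle point has a C8-H8 distance of 1.81 Å at the transition state. The forecast of 1.44 Å for C8-H8 came out 0.37 Å too short. The other hydrogen is found with an N7-H7 distance of 1.08 Å and an N1-H7 distance of 1.66 Å.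

How far has each bond come at that point? A word on the bookkeeping: the charges are IAO charges and the bond orders are of Wiberg's kind, in the IAO basis, at B3LYP-D3(BJ)/def2-SVP. For the hydrogen on carbon, C8-H8 has made 72% of its change in bond order at the transition state, and C4-H8 has made 51% of its change in bond order. For the hydrogen on nitrogen, N7-H7 has made 22% of its change in bond order, and N1-H7 has made 19% of its change in bond order. As for the sequence, along the path N7-H7 lags behind C8-H8, and along the path N1-H7 lags behind C4-H8. The charge on the travelling H8 can be followed as well: the analysis has H8 with a charge of 0.10 e at the reactant end of the path and H8 with a charge of -0.06 e at the transition state. Over the whole set, the four forming and breaking bonds have made 41% of their change in bond order on average. Concerning the place of the saddle point on the path, the blind forecast that the transition state would be central holds: the saddle point is central.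

That leaves the energies. The convention is this: barriers are counted from the minimum at the reactant end of the path; unless something else is named they are given in electronic energy, in the gas phase, at ωB97M-V/def2-TZVP//B3LYP-D3(BJ)/def2-SVP. Between the two tautomers the calculation finds a reaction energy of -1.7 kcal/mol in electronic energy between the minima at the two ends of the path at ωB97M-V/def2-TZVP//B3LYP-D3(BJ)/def2-SVP in the gas phase. The climb to the saddle point was evaluated with three functionals on one geometry: with the saddle point and the minima on both sides kept as optimised at B3LYP-D3(BJ)/def2-SVP, the barrier in electronic energy above the minimum at the reactant end of the path in the gas phase comes to 61.8 kcal/mol at B3LYP-D3(BJ)/def2-SVP, 69.8 kcal/mol at M06-2X/def2-TZVP and 69.2 kcal/mol at ωB97M-V/def2-TZVP. Set against that last value, the blind forecast of 58.0 kcal/mol for the barrier in electronic energy above the minimum at the reactant end of the path at ωB97M-V/def2-TZVP//B3LYP-D3(BJ)/def2-SVP in the gas phase came out 11.2 kcal/mol too low.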